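The bonds to be made in `c1ccc(S/[CH:7]=[CH:6]/[CH:1]=[CH2:9])cc1.CC(=O)[C:3]#[CH:2]>>CC(=O)[C:3]1=[CH:2][CH2:9][CH:1]=[CH:6][C@H:7]1Sc1ccccc1` are C9-C2 and C7-C3, two new carbon-carbon bonds. The drawing shows no bond that breaks outright, and the remaining changes are changes of bond order. C9-C1 drops to a single bond, C6-C7 drops to a single bond, C1-C6 rises to a double bond, and C2-C3 drops to a double bond. The product is a six-membered ring that carries the acetyl group on C3 and the phenylthio group on C7. As drawn, from left to right, this step is a Diels-Alder reaction with an alkyne as the dienophile. Turning an acyl group about its bond to the alkyne carbon can give more than one saddle point, and only one of them is given here, so its barrier is not shown to be the lowest; in a check of twelve reactions of ester and ketone alkynes (b3lyp-d3bj with def2-svp, three starts each, one group turned) two or three were found, the next about as high as the lowest on ten.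

The saddle point and the minima on both sides were optimised at B3LYP-D3(BJ)/def2-SVP in the gas phase, and at the saddle point the reacting atoms form a ring of six atoms. Every other level in this text is a single point on those geometries. How high is the barrier at each level, what is the reaction energy at each, and how far does each barrier stand from the value at the level of the geometry?

Energies are given in electronic energy at B3LYP-D3(BJ)/def2-SVP in the gas phase and a barrier is counted from the separated molecules, unless something else is named. The optimised structures give a 5.8 kcal/mol barrier in electronic energy above the separated molecules at B3LYP-D3(BJ)/def2-SVP in the gas phase. The first single point brings a 15.7 kcal/mol barrier in electronic energy above the separated molecules at B3LYP/6-31G(d)//B3LYP-D3(BJ)/def2-SVP in the gas phase. With the basis set of the geometry kept, the next single point yields a 4.9 kcal/mol barrier in electronic energy above the separated molecules at PBE0-D3(BJ)/def2-SVP//B3LYP-D3(BJ)/def2-SVP in the gas phase. Two single points then share a functional and differ in basis set. One of them has a 13.5 kcal/mol barrier in electronic energy above the separated molecules at M06-2X/6-311+G(d,p)//B3LYP-D3(BJ)/def2-SVP in the gas phase. The other has a 14.9 kcal/mol barrier in electronic energy above the separated molecules at M06-2X/def2-TZVP//B3LYP-D3(BJ)/def2-SVP in the gas phase. The remaining single point comes to a 15.7 kcal/mol barrier in electronic energy above the separated molecules at ωB97X-D/def2-TZVP//B3LYP-D3(BJ)/def2-SVP in the gas phase.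

Now the reaction energies, in the same sequence of levels. The level of the geometry gives a reaction energy of -73.2 kcal/mol in electronic energy between the separate, relaxed molecules of the two sides at B3LYP-D3(BJ)/def2-SVP in the gas phase. The first single point brings a reaction energy of -58.8 kcal/mol in electronic energy between the separate, relaxed molecules of the two sides at B3LYP/6-31G(d)//B3LYP-D3(BJ)/def2-SVP in the gas phase. The next yields a reaction energy of -82.7 kcal/mol in electronic energy between the separate, relaxed molecules of the two sides at PBE0-D3(BJ)/def2-SVP//B3LYP-D3(BJ)/def2-SVP in the gas phase. The pair that shares a functional has a reaction energy of -69.0 kcal/mol in electronic energy between the separate, relaxed molecules of the two sides at M06-2X/6-311+G(d,p)//B3LYP-D3(BJ)/def2-SVP in the gas phase and then a reaction energy of -65.8 kcal/mol in electronic energy between the separate, relaxed molecules of the two sides at M06-2X/def2-TZVP//B3LYP-D3(BJ)/def2-SVP in the gas phase. The remaining single point comes to a reaction energy of -68.0 kcal/mol in electronic energy between the separate, relaxed molecules of the two sides at ωB97X-D/def2-TZVP//B3LYP-D3(BJ)/def2-SVP in the gas phase.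

The shifts of the barrier remain, taken level by level. For the first single point, in electronic energy in the gas phase, the change from B3LYP-D3(BJ)/def2-SVP to B3LYP/6-31G(d)//B3LYP-D3(BJ)/def2-SVP raises the barrier, counted from the separated molecules, by 9.9 kcal/mol. For the next, in electronic energy in the gas phase, the change from B3LYP-D3(BJ)/def2-SVP to PBE0-D3(BJ)/def2-SVP//B3LYP-D3(BJ)/def2-SVP moves the barrier, counted from the separated molecules, by 0.9 kcal/mol: the two values count as about the same. Within the pair, in electronic energy in the gas phase, the change from B3LYP-D3(BJ)/def2-SVP to M06-2X/6-311+G(d,p)//B3LYP-D3(BJ)/def2-SVP raises the barrier, counted from the separated molecules, by 7.7 kcal/mol. For its second member, in electronic energy in the gas phase, the change from B3LYP-D3(BJ)/def2-SVP to M06-2X/def2-TZVP//B3LYP-D3(BJ)/def2-SVP raises the barrier, counted from the separated molecules, by 9.1 kcal/mol. For the remaining single point, in electronic energy in the gas phase, the change from B3LYP-D3(BJ)/def2-SVP to ωB97X-D/def2-TZVP//B3LYP-D3(BJ)/def2-SVP raises the barrier, counted from the separated molecules, by 9.9 kcal/mol.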